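Which bonds have to be made and broken in the step `[CH:7]#[N+:5][S-:8].C[C:3](c1ncco1)=[O:9]>>C[C@:3]1(c2ncco2)[S:8][N:5]=[CH:7][O:9]1`, and what does the drawing place at the reacting atoms?

The step drawn here, read from left to right, is a 1,3-dipolar cycloaddition of a nitrile sulfide to a carbonyl group.

The bonds to be made are C7-O9 and S8-C3, and no atom leaves either molecule. C7-N5 is a triple bond in the nitrile sulfide `[CH:7]#[N+:5][S-:8]` and a double bond in the product, and O9-C3 drops to a single bond. The nitrile sulfide is a chain of three heavy atoms: C7 carries one hydrogen, N5 the formal positive charge and S8 the formal negative charge. The other reactant, `C[C:3](=[O:9])c1ncco1`, is a ketone. Its carbonyl carbon C3 carries O9, a methyl group and an oxazole ring, bonded through the ring carbon that lies between the oxazole nitrogen and oxygen. The product `C[C@@:3]1(c2ncco2)[O:9][CH:7]=[N:5][S:8]1` contains a new five-membered ring. Read round that ring, the atoms are C3, S8, N5, C7 and O9. N5 and S8 carry no formal charge in the product. C3 now bears the methyl group, the oxazole ring, S8 and O9, four different substituents, and is drawn with one defined configuration.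

A reaction energy is the difference between the separate, relaxed molecules of the two sides; one set of geometries, optimised at B3LYP-D3(BJ)/def2-SVP, serves both levels; the energies are electronic, in the gas phase. This step's reaction energy is -25.1 kcal/mol at B3LYP/def2-SVP and -31.6 kcal/mol at B3LYP-D3(BJ)/def2-SVP: a shift of -6.5 kcal/mol. Within the class, over 63 counted steps, the same change of level shifts the reaction energy by -7.3 kcal/mol in the median, by -9.4 kcal/mol to -5.6 kcal/mol in eight of ten; among those counted, this step lies inside that span. For a further step in this class, take 7.3 kcal/mol off the value at B3LYP/def2-SVP, and the result estimates that step's reaction energy at B3LYP-D3(BJ)/def2-SVP, with a margin of 2.1 kcal/mol, as far as that span reaches from the median; the margin tells how well the one level can stand in for the other in this class, not how accurate either is. Worked on this step, -25.1 kcal/mol less 7.3 kcal/mol makes -32.4 kcal/mol, against -31.6 kcal/mol at B3LYP-D3(BJ)/def2-SVP; the two values lie 0.8 kcal/mol apart, inside the margin. B3LYP-D3(BJ)/def2-SVP puts this step's reaction energy too high: on the same geometries ωB97M-V/def2-TZVP gives -38.7 kcal/mol.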